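`[H]/N=C(/C)[N@H+:3]([O-:2])[CH3:1]`

The bond C1-O2 has to be made and the bond C1-N3 has to be broken in this reaction: `[H]/N=C(/C)[N@H+:3]([O-:2])[CH3:1]>>[H]/N=C(/C)[NH:3][O:2][CH3:1]`.

The steps classed with this one are steps that start from one molecule, taken from a public data set and computed anew; they share one pattern of bonds with it: a carbon-oxygen bond forms and a carbon-nitrogen bond breaks.

The sorting looks at the changing bonds and at which of them share an atom, at nothing beyond in the molecule; the members hold up to 10 non-hydrogen atoms.

What is the starting molecule? It is neutral overall and carries two formal charges on neighbouring atoms. N3 holds the positive charge and bears four different substituents, drawn as a stereocentre: the methyl carbon C1, the oxygen O2, one hydrogen and an imine carbon. O2 holds the negative charge, and N3 is its only bonded neighbour. The imine carbon has a methyl group of its own and a double bond to a nitrogen that bears one hydrogen.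

What happens at the reacting atoms? C1 is a methyl carbon with three hydrogens, and its one bond to a heavy atom runs to N3. In the same step, C1-O2 forms and C1-N3 breaks. The methyl group changes its partner between two atoms that are bonded to each other.

What is new in the product? The new bond is C1-O2, and O2 now bears the methyl group and stays bonded to N3. N3 bears three substituents and no charge, and O2 has lost its negative charge.

Measured from the minimum at the reactant end of the path, the two barriers share one level, B3LYP-D3(BJ)/def2-SVP in the gas phase, which also gave geometries and harmonic frequencies; in this class one molecule passes through the saddle point.

Zero-point energy is what a molecule's vibrations keep at absolute zero; a barrier takes in its change from starting point to saddle point.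

With zero-point energy the barrier of this step reads 54.4 kcal/mol, in electronic energy 56.4 kcal/mol: they differ by the correction, -2.0 kcal/mol.

137 steps counted for the class: a median correction of -2.1 kcal/mol, four in five between -2.7 kcal/mol and -0.9 kcal/mol; this step's correction lies inside that range.

On a further step of the class take 2.1 kcal/mol off the electronic barrier and keep a margin of 1.2 kcal/mol: that held in at least four of five counted steps.

Applied here the rule yields 54.3 kcal/mol, the calculation 54.4 kcal/mol; that leaves 0.1 kcal/mol, which is inside the margin.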